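`Cl[C:10]([CH:5]=[C:7]=[O:1])=[O:2].C1COC([CH:4]=[O:9])O1>>Cl[C:10]1=[CH:5][C:7](=[O:1])[O:9][C@@H:4](C2OCCO2)[O:2]1`

`Cl[C:10]([CH:5]=[C:7]=[O:1])=[O:2].N#Cc1cccc([CH:4]=[O:9])c1>>N#Cc1cccc([C@H:4]2[O:2][C:10](Cl)=[CH:5][C:7](=[O:1])[O:9]2)c1`

Taken from left to right as drawn, each of the two reactions is a [4+2] cycloaddition of an alpha-oxoketene with a carbonyl compound to a 1,3-dioxin-4-one.

The 1,3-dioxolan-2-yl member and the 3-cyanophenyl member share one partner on the left-hand side: the alpha-oxoketene, a chain of C10, C5 and C7, with chlorine and O2 on C10 and O1 on C7. Its partner in each member is an aldehyde, with C4 as the carbonyl carbon and O9 as the carbonyl oxygen. The right-hand side of each member is one molecule, built around a six-membered ring of C10, C5, C7, O9, C4 and O2.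

That ring comes from two new bonds, the same in both members: O2-C4 forms and C7-O9 forms. C10-C5 rises to a double bond. O2-C10, C5-C7 and C4-O9 each drop to a single bond. Every atom of the left-hand side stands in the product.

The one group that differs stands directly on C4, an atom whose bonds change. On the left-hand side C4 is the aldehyde carbon; on the right-hand side it is the ring carbon between O2 and O9. In the 1,3-dioxolan-2-yl member the group is a five-membered ring of three carbons and two oxygens, joined to C4 through the carbon between the two oxygens. In the 3-cyanophenyl member it is a benzene ring joined to C4 through one ring carbon. Its cyano group stands further off, with one ring carbon between the carbon attached to C4 and the carbon that bears the cyano group.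

Lower means more negative or less positive, and a lower member is named only where the two differ by more than 1.0 kcal/mol; a reaction energy is, for both members, the difference between the separate, relaxed molecules of the two sides, left-hand side subtracted from right-hand side; the structures of reactants and products were optimised once, at B3LYP-D3(BJ)/def2-SVP, and both levels use them; gas phase and electronic energy are common to the four reaction energies.

Taken at B3LYP/def2-SVP, the reaction energy is -20.0 kcal/mol in the 1,3-dioxolan-2-yl member's case and -9.3 kcal/mol in the 3-cyanophenyl member's; the 1,3-dioxolan-2-yl member's reaction energy is the lower of the two, by 10.7 kcal/mol.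

The 1,3-dioxolan-2-yl member has a reaction energy of -25.3 kcal/mol at B3LYP-D3(BJ)/def2-SVP, the 3-cyanophenyl member one of -16.5 kcal/mol, so that the 1,3-dioxolan-2-yl member lies 8.8 kcal/mol lower.

The 3-cyanophenyl member's reaction energy less the 1,3-dioxolan-2-yl member's equals the energy of an exchange on paper, in which the 3-cyanophenyl member's reaction runs forwards and the 1,3-dioxolan-2-yl member's backwards.

The step from B3LYP/def2-SVP to B3LYP-D3(BJ)/def2-SVP changes the reaction energy of the 1,3-dioxolan-2-yl member by -5.3 kcal/mol and that of the 3-cyanophenyl member by -7.2 kcal/mol; the difference between the two changes by 1.9 kcal/mol, from +10.7 kcal/mol to +8.8 kcal/mol.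

For 828 counted pairs from 470 reactions of the class, the median sizes are 5.6 kcal/mol for the shift of a reaction energy and 0.5 kcal/mol for the change of a difference; in eight pairs out of ten the change stays at 1.1 kcal/mol or less; a lower member can be named at B3LYP/def2-SVP in 572 pairs: at B3LYP-D3(BJ)/def2-SVP the same member is lower in 503, the other in 1, and the call is too close in 68; the pairs counted for the class include this pair.

Given a further pair from this class, take the difference as it stands at B3LYP/def2-SVP and use that value at B3LYP-D3(BJ)/def2-SVP: eight pairs out of ten stay within 1.1 kcal/mol; the lower member stays the lower in 503 of 572 pairs that can be ranked; one reaction energy alone shifts by 5.6 kcal/mol in the median, at least double the 0.5 kcal/mol of a difference; the 1.1 kcal/mol reflects how the differences scatter, not how accurate either level is.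

Carried over unchanged, this pair's difference would be off by 1.9 kcal/mol, outside the 1.1 kcal/mol allowed; the ranking is the same both times: the 1,3-dioxolan-2-yl member lies lower at B3LYP/def2-SVP and at B3LYP-D3(BJ)/def2-SVP.

How often such an estimate holds was counted on some computed cases of the class; for further cases it may hold less often.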